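`[CoH:3]<-1(<-[P:6](C)(C)c2ccccc2)(<-[C-]#[O+])(<-[C-:4]#[O+])<-[CH2:1]=[CH:2]1CC(Oc1cccc2[C@@](COC(C)=O)(OC(c12)=O)CO)=O`

You asked what this step does, and we can begin with the structure. The organic partner is an aryl ester of butenoic acid, and its end alkene, C1 and C2, sits side-on on Co3. `[CoH:3]<-1(<-[P:6](C)(C)c2ccccc2)(<-[C-]#[O+])(<-[C-:4]#[O+])<-[CH2:1]=[CH:2]1CC(Oc1cccc2[C@@](COC(C)=O)(OC(c12)=O)CO)=O>>[Co:3](<-[C-:4]#[O+])([CH2:1][CH2:2]CC(Oc1c2C(=O)O[C@](c2ccc1)(CO)COC(=O)C)=O)(<-[C-]#[O+])<-[P:6](C)(C)c1ccccc1`. The ester oxygen sits on a benzene ring fused to a lactone, and the stereocentre of that lactone carries a hydroxymethyl group and an acetoxymethyl group. In kind, the step is an insertion of an alkene into a cobalt-hydrogen bond that gives the linear alkyl. In the starting complex Co3 holds dimethylphenylphosphine and two carbon monoxide ligands, and H3 sits on the same metal as a hydride. H3 is the atom that travels, and C1 stays on Co3 throughout. C2-H3 forms, and Co3-H3 and Co3-C2 pass into an agostic contact. Energies and coordinates come from a neural network potential, OrbMol v2; OrbMol v2 was fitted to ωB97M-V/def2-TZVPD, and a small network taught at this level on like steps corrected energies and geometries alike.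

Now for what the structure leaves open. How does the alkene lie against the Co3-H3 bond? At the start the alkene lies across the line from Co3 to H3, and at the saddle point it is still partly turned. Where does the phosphine stand? At the start P6 stands beside H3 on Co3, and at the end it still stands beside H3. Does C2 part from the metal entirely? The drawing omits it, but at the end H3 and C2 are still held by Co3, an agostic contact. Which spin state applies? All three points were calculated with paired spins, as a singlet.

Let us take the shape next, and watch H3 first. C2-H3 is 1.68 Å in the transition structure and 1.16 Å in the second minimum. Co3-H3 runs from 1.47 Å through 1.49 Å in the transition structure to 1.75 Å. Then turn to the carbons of the alkene. At the transition state Co3-C2 stands at 2.08 Å; it is 2.04 Å in the first minimum and 2.21 Å in the second minimum. Co3-C1 passes from 2.01 Å at the saddle point to 1.95 Å in the second minimum. In the first minimum C2-C1 is 1.41 Å, at the saddle point 1.42 Å, in the second minimum 1.50 Å. C4 is the carbon of a carbon monoxide ligand on Co3, and it belongs in the picture too. Co3-C4 runs from 1.81 Å in the first minimum to 1.79 Å in the transition structure and to 1.77 Å in the second minimum. Two angles give the geometry of the passing hydrogen. At the transition state the angle C1-Co3-H3 comes to 86°, and the angle Co3-H3-C2 is 82° in the transition state.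

Now come the energies. The scale is gas-phase electronic energy, from the first minimum. From that zero, the step crosses a 9.7 kcal/mol barrier. The barrier rests on a single starting conformer. The end minus the start is -0.7 kcal/mol, too little to call one the lower. Zero-point energy is missing from the electronic energies, and a hydrogen moves in this step.

What lies outside this picture? Forms with the ligands rearranged were not computed. No other reactive group of the molecule was examined. Only this one step of the cycle was computed. The calculation did not choose which carbon ends on cobalt; the drawing set it.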